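Which groups sit on the reacting atoms? In `C[C:5](C)=[S+:6][O-:1]`, C5 carries two methyl groups and is double-bonded to S6. S6 is bonded to O1, with a formal positive charge on S6 and a formal negative charge on O1. In `C[C:2]#[C:3]c1ccc(Cl)cc1`, C2 and C3 are the two carbons of a triple bond. C2 carries a methyl group, and C3 carries a phenyl ring with a chlorine para to the point of attachment.

What does the step look like as drawn? Its two sides read `C[C:5](C)=[S+:6][O-:1].C[C:2]#[C:3]c1ccc(Cl)cc1>>C[C:5]1(C)[S:6][O:1][C:3](c2ccc(Cl)cc2)=[C:2]1C`.

The step drawn here, read from left to right, is a 1,3-dipolar cycloaddition of a sulfine (a thiocarbonyl oxide) to an alkyne.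

Which atoms of the two molecules become bonded? C5-C2 forms between the carbon with two methyl groups and the alkyne carbon with one methyl group. O1-C3 forms between the formally negative oxygen and the alkyne carbon with the chlorophenyl ring. Two bonds form, and no bond breaks as drawn.

What is gone on the product side? C5-S6, a double bond in the sulfine, drops to a single bond. C2-C3 is a triple bond in the alkyne and a double bond in the product. The formal charges on S6 and O1 are gone as well, and the product is drawn with none.

What is the product? It is `C[C:5]1(C)[S:6][O:1][C:3](c2ccc(Cl)cc2)=[C:2]1C`, a neutral ring of five atoms: C5, S6, O1, C3 and C2, with sulfur and oxygen adjacent. C5 has four single bonds in this ring, and C3 now bears oxygen on its chlorophenyl-substituted carbon.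

Reaction energies are differences between the separate, relaxed molecules of the two sides; the geometries come from B3LYP-D3(BJ)/def2-SVP and stay the same at both levels; the comparison is of electronic energies in the gas phase.

This step's reaction energy is -44.3 kcal/mol at B3LYP/def2-SVP and -54.5 kcal/mol at B3LYP-D3(BJ)/def2-SVP: a shift of -10.2 kcal/mol.

Within the class, over 679 counted steps, the median shift is -8.7 kcal/mol and eight of ten fall between -10.6 kcal/mol and -6.5 kcal/mol; this step is among those counted and lies inside that span.

On a further step of the class, take 8.7 kcal/mol off its reaction energy at B3LYP/def2-SVP to estimate the one at B3LYP-D3(BJ)/def2-SVP, usually to within 2.2 kcal/mol (how far the span above reaches from its median); the margin tells how well the one level can stand in for the other in this class, not how accurate either is.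

Worked on this step, -44.3 kcal/mol less 8.7 kcal/mol makes -53.0 kcal/mol; the value computed at B3LYP-D3(BJ)/def2-SVP is -54.5 kcal/mol; 1.5 kcal/mol apart, inside the margin.

How often such an estimate holds was counted on some computed cases of the class; for further cases it may hold less often.

A basis as small as def2-SVP describes oxidised sulfur poorly. On the same geometries the more reliable ωB97M-V/def2-TZVP gives this step a reaction energy of -45.0 kcal/mol.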